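How high is the barrier of this step, and how far does that number depend on the level of theory?

Begin with the groups, as drawn in `C[CH:4]=[N+:5]=[N-:9].CO[C:6]#[C:7]C>>CO[C:6]1=[C:7](C)[N:9]=[N:5][C@H:4]1C`. C4 carries a methyl group and a hydrogen, and it stands at one end of a chain of three atoms that runs through N5 to N9. N5 bears the formal positive charge and N9 the formal negative one. In the other molecule a triple bond joins C6 and C7; a methoxy group sits on C6 and a methyl group on C7.

As drawn, from left to right, this step is a 1,3-dipolar cycloaddition of a diazo compound to an alkyne.

Two bonds form, C4-C6 and N9-C7, and they close a ring of five atoms in the product: C4, C6, C7, N9 and N5. C6-C7 drops to a double bond, and C4-N5 drops to a single bond.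

The drawing leaves two things open. How much energy does the saddle point between these two sides cost? And how much energy separates the two sides themselves?

The saddle point and the minima on both sides were optimised at B3LYP-D3(BJ)/def2-SVP, and every other level below is a single point on those geometries. Unless something else is named, barriers are counted from the separated molecules and given in electronic energy, in the gas phase, at B3LYP-D3(BJ)/def2-SVP. The calculation gives a barrier of 10.7 kcal/mol at B3LYP-D3(BJ)/def2-SVP in the gas phase, in electronic energy, above the separated molecules. The whole step comes to a reaction energy of -62.9 kcal/mol at B3LYP-D3(BJ)/def2-SVP in the gas phase, in electronic energy, between the separate, relaxed molecules of the two sides.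

Now your second question: what happens when the basis set alone changes? Take B3LYP-D3(BJ)/def2-TZVP next, where the basis set differs and the functional stays. Here the step has a barrier of 13.0 kcal/mol at B3LYP-D3(BJ)/def2-TZVP//B3LYP-D3(BJ)/def2-SVP in the gas phase, in electronic energy, above the separated molecules. For the whole step this level brings a reaction energy of -58.3 kcal/mol at B3LYP-D3(BJ)/def2-TZVP//B3LYP-D3(BJ)/def2-SVP in the gas phase, in electronic energy, between the separate, relaxed molecules of the two sides. Going from B3LYP-D3(BJ)/def2-SVP to B3LYP-D3(BJ)/def2-TZVP//B3LYP-D3(BJ)/def2-SVP, in electronic energy in the gas phase, raises the barrier, counted from the separated molecules, by 2.3 kcal/mol.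

And when the functional changes while the basis set stays? That question leads to ωB97X-D/def2-SVP. On these geometries the calculation finds a barrier of 13.8 kcal/mol at ωB97X-D/def2-SVP//B3LYP-D3(BJ)/def2-SVP in the gas phase, in electronic energy, above the separated molecules. The step as a whole has a reaction energy of -68.7 kcal/mol at ωB97X-D/def2-SVP//B3LYP-D3(BJ)/def2-SVP in the gas phase, in electronic energy, between the separate, relaxed molecules of the two sides. Going from B3LYP-D3(BJ)/def2-SVP to ωB97X-D/def2-SVP//B3LYP-D3(BJ)/def2-SVP, in electronic energy in the gas phase, raises the barrier, counted from the separated molecules, by 3.1 kcal/mol.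

Two levels remain, sharing a third functional and differing from each other in basis set. Start with M06-2X/6-31G(d), which brings a barrier of 11.9 kcal/mol at M06-2X/6-31G(d)//B3LYP-D3(BJ)/def2-SVP in the gas phase, in electronic energy, above the separated molecules. Beside that barrier stands a reaction energy of -68.3 kcal/mol at M06-2X/6-31G(d)//B3LYP-D3(BJ)/def2-SVP in the gas phase, in electronic energy, between the separate, relaxed molecules of the two sides. Going from B3LYP-D3(BJ)/def2-SVP to M06-2X/6-31G(d)//B3LYP-D3(BJ)/def2-SVP, in electronic energy in the gas phase, raises the barrier, counted from the separated molecules, by 1.2 kcal/mol.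

The final level on our way is M06-2X/def2-TZVP. For the saddle point it brings a barrier of 15.3 kcal/mol at M06-2X/def2-TZVP//B3LYP-D3(BJ)/def2-SVP in the gas phase, in electronic energy, above the separated molecules. The two sides of the step stand at a reaction energy of -60.6 kcal/mol at M06-2X/def2-TZVP//B3LYP-D3(BJ)/def2-SVP in the gas phase, in electronic energy, between the separate, relaxed molecules of the two sides. Going from B3LYP-D3(BJ)/def2-SVP to M06-2X/def2-TZVP//B3LYP-D3(BJ)/def2-SVP, in electronic energy in the gas phase, raises the barrier, counted from the separated molecules, by 4.6 kcal/mol.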